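Exam question: describe, for the reaction `O=C1CC[N+:8](=[CH2:4])[N-:5]1.O=[N+]([O-])[CH:3]=[CH2:1]>>O=C1CC[N:8]2[CH2:4][CH2:1][C@@H:3]([N+](=O)[O-])[N:5]12`, which bonds change, in what order, and how high the barrier is.

Answer: the bonds to be made are C4-C1 and N5-C3. The drawing shows no bond that breaks outright. C4-N8 drops to a single bond. C1-C3 drops to a single bond. The step drawn here, read from left to right, is a 1,3-dipolar cycloaddition of an azomethine imine to an alkene.

The ring of `[CH2:4]=[N+:8]1CCC(=O)[N-:5]1` has five members and carries a carbonyl group. N8 carries the positive formal charge and the double bond to the methylene carbon C4. N5 is bonded to N8 and carries the negative formal charge. In `[CH2:1]=[CH:3][N+](=O)[O-]` the nitro group stands on C3, and C1 is the methylene end. C4 meets C1 and N5 meets C3, so a new ring closes through N8. The result, `O=C1CC[N:8]2[CH2:4][CH2:1][C@@H:3]([N+](=O)[O-])[N:5]12`, holds two rings that share N5 and N8, and the nitro group stays on C3. The path runs through the exo transition state.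

For all that comes, the level is B3LYP-D3(BJ)/def2-SVP in the gas phase, the energies are given in electronic energy and a barrier is counted from the complex of the two partners, unless something else is named. Bond orders are Wiberg bond orders in the IAO basis.

The atoms to watch on the path are C4, C1, N5 and C3. 24% into the stretch of the path in which the bonds change, the electronic energy at B3LYP-D3(BJ)/def2-SVP in the gas phase stands at 10.2 kcal/mol above the complex of the two partners; C4-C1 is 2.43 Å long (bond order 0.17), N5-C3 is 2.48 Å long (0.12).

Where does the transition state lie? The transition state lies at 42% of the stretch of the path in which the bonds change. How high does it stand? The calculation gives a barrier of 13.0 kcal/mol above the complex of the two partners, in electronic energy at B3LYP-D3(BJ)/def2-SVP in the gas phase. Beside it stands a barrier of 16.4 kcal/mol above the complex of the two partners, in electronic energy at ωB97M-V/def2-TZVP//B3LYP-D3(BJ)/def2-SVP in the gas phase.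

Which of the two new bonds has come further at the transition state? At the transition state, C4-C1 is further along than N5-C3. And how far have C4-C1 and N5-C3 come there? At the transition state the two forming bonds stand, on average, at 33% of their change in bond order; under 40% counts as early and over 60% as late, so it is early; the per cent of the stretch measures something else, the place on the way.

Do C4-C1 and N5-C3 change together or one after the other? Along the path N5-C3 lags behind C4-C1. Where on the path do C4-C1 and N5-C3 each stand at the middle of their change? C4-C1 is half changed at 45% of the stretch of the path in which the bonds change, and N5-C3 is half changed at 68% of that stretch. The path has a single stage.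

Near the close of the stretch the atoms to watch are again C4, C1, N5 and C3. 97% into the stretch of the path in which the bonds change, the electronic energy at B3LYP-D3(BJ)/def2-SVP in the gas phase stands at 18.3 kcal/mol below the complex of the two partners; C4-C1 is 1.55 Å long (bond order 0.97), N5-C3 is 1.58 Å long (0.92). The point at 97% of that stretch is not the path's end: its energy stands 12.5 kcal/mol above the minimum at the product end of the path. The whole step has a reaction energy that comes to -30.8 kcal/mol between the minima at the two ends of the path, in electronic energy at B3LYP-D3(BJ)/def2-SVP in the gas phase.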